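One bond has to be made and one has to be broken in `C[N+:1](C)([O-:6])[CH2:5]/[CH:9]=[CH:8]/c1ccoc1>>C[N:1](C)[O:6][C@H:8](c1ccoc1)[CH:9]=[CH2:5]`: C8-O6 forms and C5-N1 breaks. What do you see on the left? N1 carries two methyl groups and O6, with a positive formal charge on N1 and a negative one on O6. N1 is also bonded to C5, the methylene end of the chain, and the furan ring stands on C8. And on the right? O6 now bridges N1 and C8, the nitrogen-oxygen bond is still there, and both formal charges are gone. Now look at the double bond of the chain: C8-C9 drops to a single bond, and C9-C5 rises to a double bond. C5 has become the end of a vinyl group on C8.

The step drawn here, read from left to right, is a [2,3]-Meisenheimer rearrangement of an allylic amine oxide.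

The saddle point and the minima on both sides were optimised at B3LYP-D3(BJ)/def2-SVP, and each of the other levels you will meet here is a single point on those structures. So what is open? How high is the barrier at each level? How far does each of those numbers lie from the one at the level of the geometry? And what separates the two ends of the step?

The setting, unless another is named: electronic energy, B3LYP-D3(BJ)/def2-SVP, the gas phase, with a barrier measured from the reactant at its lowest located minimum.

Take the barrier, then. The calculation finds an 11.8 kcal/mol barrier above the reactant at its lowest located minimum, in electronic energy at B3LYP-D3(BJ)/def2-SVP in the gas phase. Single points on the same structures bring a 13.0 kcal/mol barrier above the reactant at its lowest located minimum, in electronic energy at B3LYP/def2-SVP//B3LYP-D3(BJ)/def2-SVP in the gas phase. Next comes a 15.3 kcal/mol barrier above the reactant at its lowest located minimum, in electronic energy at PBE0-D3(BJ)/def2-SVP//B3LYP-D3(BJ)/def2-SVP in the gas phase. Another basis set enters with a 14.9 kcal/mol barrier above the reactant at its lowest located minimum, in electronic energy at B3LYP-D3(BJ)/def2-TZVP//B3LYP-D3(BJ)/def2-SVP in the gas phase. The final level of the series shows a 25.1 kcal/mol barrier above the reactant at its lowest located minimum, in electronic energy at M06-2X/6-311+G(d,p)//B3LYP-D3(BJ)/def2-SVP in the gas phase.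

Now turn to the two ends of the step, `C[N+](C)([O-])C/C=C/c1ccoc1` and `C=C[C@H](ON(C)C)c1ccoc1`. Between them the calculation places a reaction energy of -10.3 kcal/mol between the reactant and the product, each at its lowest located minimum, in electronic energy at B3LYP-D3(BJ)/def2-SVP in the gas phase. The next single point carries a reaction energy of -11.2 kcal/mol between the reactant and the product, each at its lowest located minimum, in electronic energy at B3LYP/def2-SVP//B3LYP-D3(BJ)/def2-SVP in the gas phase. You then meet a reaction energy of -9.6 kcal/mol between the reactant and the product, each at its lowest located minimum, in electronic energy at PBE0-D3(BJ)/def2-SVP//B3LYP-D3(BJ)/def2-SVP in the gas phase. With the other basis set there is a reaction energy of -6.1 kcal/mol between the reactant and the product, each at its lowest located minimum, in electronic energy at B3LYP-D3(BJ)/def2-TZVP//B3LYP-D3(BJ)/def2-SVP in the gas phase. The series closes on a reaction energy of -7.3 kcal/mol between the reactant and the product, each at its lowest located minimum, in electronic energy at M06-2X/6-311+G(d,p)//B3LYP-D3(BJ)/def2-SVP in the gas phase.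

Back to the barrier: how large is each shift? Take the dispersion term by itself: at B3LYP-D3(BJ)/def2-SVP, in electronic energy, the D3(BJ) dispersion term lowers the barrier, counted from the reactant at its lowest located minimum, by 1.2 kcal/mol. Now go through the levels in the same order as before. For the next level, with B3LYP-D3(BJ)/def2-SVP as the reference, PBE0-D3(BJ)/def2-SVP//B3LYP-D3(BJ)/def2-SVP gives a barrier, counted from the reactant at its lowest located minimum, that is 3.5 kcal/mol higher, in electronic energy in the gas phase. Turning to the other basis set, with B3LYP-D3(BJ)/def2-SVP as the reference, B3LYP-D3(BJ)/def2-TZVP//B3LYP-D3(BJ)/def2-SVP gives a barrier, counted from the reactant at its lowest located minimum, that is 3.1 kcal/mol higher, in electronic energy in the gas phase. And for the final level of the series, with B3LYP-D3(BJ)/def2-SVP as the reference, M06-2X/6-311+G(d,p)//B3LYP-D3(BJ)/def2-SVP gives a barrier, counted from the reactant at its lowest located minimum, that is 13.3 kcal/mol higher, in electronic energy in the gas phase.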